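The forecaster could see the structures, the bonds that change, the level and the medium; it could see no computed energy, length, bond order or charge. The reaction as drawn is `[H]/N=[CH:9]/[CH2:3]C.[H]/[N:1]=[CH:8]/CO>>[H]/N=[CH:9]\[NH:1][CH:8](CO)[CH2:3]C`. Partner A is `[H]/N=[CH:9]/[CH2:3]C`, which bears C3 and C9, and partner B is `[H]/[N:1]=[CH:8]/CO`, which bears N1 and C8. Read off the drawing, the ethyl group of partner A leaves C9 and ends on C8, the imine carbon of partner B. C3-C9 breaks, while C8-C3 and N1-C9 form, all in the same step, and C8-N1 drops to a single bond. In the product, C9 carries two nitrogens, and C8 is bonded to N1, C3 and the hydroxymethyl group. At the transition state, the reacting atoms C3, C9, N1 and C8 form a ring of four atoms.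

The forecaster reasoned that cleaving an unactivated carbon-carbon sigma bond beside a weakly polarized imine would be expensive. The forecaster judged that the ethyl group would have no lone pair or pi system to support a bridging position. The hydroxymethyl group on C8 should offer a mild inductive pull and hardly any help. The forecaster thought that the lone pair of N1 would drive the step by attacking C9. The forecaster reasoned that C3-C9 would have to stretch strongly to make C9 electrophilic enough. C8-C3 should still be long at the transition state. The forecaster inferred a barrier above the complex of the two partners from these costs. The forecaster concluded that the transition state should be central because bond breaking and bond forming should both be partly complete.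

For the energies, what follows is electronic energy at M06-2X/def2-TZVP on geometries from B3LYP-D3(BJ)/def2-SVP in the gas phase wherever nothing else is named, with each barrier counted from the complex of the two partners. Between the two ends of the path the calculation places a -22.3 kcal/mol reaction energy in electronic energy between the minima at the two ends of the path at M06-2X/def2-TZVP//B3LYP-D3(BJ)/def2-SVP in the gas phase. The climb to the saddle point comes next. A first figure for it is an 83.5 kcal/mol barrier in electronic energy above the separated molecules at B3LYP-D3(BJ)/def2-SVP in the gas phase. The climb itself comes to an 87.0 kcal/mol barrier in electronic energy above the complex of the two partners at M06-2X/def2-TZVP//B3LYP-D3(BJ)/def2-SVP in the gas phase. The blind forecast of 60.0 kcal/mol for the barrier in electronic energy above the complex of the two partners at M06-2X/def2-TZVP//B3LYP-D3(BJ)/def2-SVP in the gas phase lies 27.0 kcal/mol under the calculated value.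

Taken apart at the saddle point, each partner has a distortion cost of its own. The electronic distortion energy of partner B at B3LYP-D3(BJ)/def2-SVP in the gas phase, 15.1 kcal/mol, is smaller than that of partner A, 88.6 kcal/mol. Partner A is the molecule whose C3-C9 bond breaks. Against these costs stands an electronic interaction energy of -20.1 kcal/mol between the two distorted partners at the transition state at B3LYP-D3(BJ)/def2-SVP in the gas phase. The frontier orbitals come next. Partner A has the HOMO of partner A at -7.1 eV at B3LYP-D3(BJ)/def2-SVP and the LUMO of partner A at 0.0 eV at B3LYP-D3(BJ)/def2-SVP. Partner B has the HOMO of partner B at -7.1 eV at B3LYP-D3(BJ)/def2-SVP and the LUMO of partner B at -0.3 eV at B3LYP-D3(BJ)/def2-SVP. The gap from the HOMO of partner B to the LUMO of partner A at B3LYP-D3(BJ)/def2-SVP, 7.2 eV, is larger than the gap from the HOMO of partner A to the LUMO of partner B at B3LYP-D3(BJ)/def2-SVP, 6.8 eV.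

For the carbon-carbon bond that forms, the optimised structures have C8-C3 at 1.54 Å at the product end of the path and C8-C3 at 2.29 Å at the transition state. The forecast of 2.20 Å for C8-C3 is 0.09 Å shorter than the calculated value and counts as a hit. The carbon-carbon bond that breaks runs from C3-C9 at 1.50 Å at the reactant end of the path to C3-C9 at 1.91 Å at the transition state. The forecast of 2.10 Å for C3-C9 is 0.19 Å longer than the calculated value. The new bond to N1 has N1-C9 at 1.58 Å and N1-C9 at 1.37 Å at the product end of the path.

In the electronic structure, bond orders are Wiberg bond orders in the IAO basis and charges are IAO charges, at B3LYP-D3(BJ)/def2-SVP. The path begins with C3 with a charge of -0.25 e at the reactant end of the path and passes through C3 with a charge of -0.31 e at the transition state. The other reacting carbon of partner A begins as C9 with a charge of 0.07 e at the reactant end of the path and passes through as C9 with a charge of 0.14 e at the transition state. Between the partners, partner A has taken up 0.11 e of charge at the transition state, and partner B has given up 0.11 e of charge at the transition state. The bond orders at the saddle point come to a bond order of 0.28 for C8-C3 at the transition state, a bond order of 0.78 for N1-C9 and a bond order of 0.57 for C3-C9. Alongside them stands a bond order of 1.23 for C8-N1. C8-C3 has covered 28% of the way to its product bond order; N1-C9 has covered 66% of the way to its product bond order; C3-C9 has covered 45% of the way to its product bond order. At the transition state, C8-C3 is less advanced than N1-C9, and at the transition state, C3-C9 is less advanced than N1-C9. The three forming and breaking bonds have made 46% of their change in bond order on average at the transition state, with a synchronicity of 0.78 at the transition state. As for the course of the reaction, the path has a single stage. The blind forecast that the transition state would be central holds: the transition state is central.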